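How high is the barrier of this step, `COC[CH2:9][CH2:1][S@@+:3](C)[CH2-:6]>>C[S:3][CH3:6].COC[CH:9]=[CH2:1]`, and how far does that number differ from one level of theory to another?

Start with the bonds. H9-C6 forms, H9-C9 breaks and C1-S3 breaks, and C9-C1 rises to a double bond. In the reactant, S3 carries a formal positive charge, and C6, bonded to it, carries a formal negative charge. H9 is bonded to C9, C9 to C1, and C1 to S3. On the right-hand side, C6 and H9 are part of a methyl group of the sulfide `CSC`, and C9 and C1 are the double bond of the alkene `C=CCOC`. As drawn, from left to right, this step is an alpha',beta elimination of a free sulfonium ylide over five centres, the ylide carbon taking the beta hydrogen, giving an alkene and a sulfide.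

The saddle point and the minima on both sides were optimised at B3LYP-D3(BJ)/def2-SVP, and each of the other levels is a single point on those geometries. That leaves two questions open. What does each other level do to the barrier, and how high is the barrier at each of them? What follows is electronic energy at B3LYP-D3(BJ)/def2-SVP in the gas phase wherever nothing else is named, with each barrier counted from the reactant at its lowest located minimum.

Take the shifts one at a time, beginning with the level that has its own functional and its own basis set. Going from B3LYP-D3(BJ)/def2-SVP to M06-2X/6-31G(d)//B3LYP-D3(BJ)/def2-SVP, in electronic energy in the gas phase, raises the barrier, counted from the reactant at its lowest located minimum, by 3.6 kcal/mol. Now take a further functional, on the basis set of the geometry's own level: going from B3LYP-D3(BJ)/def2-SVP to PBE0-D3(BJ)/def2-SVP//B3LYP-D3(BJ)/def2-SVP, in electronic energy in the gas phase, moves the barrier, counted from the reactant at its lowest located minimum, by 0.9 kcal/mol, which counts as about the same. The same functional on the other basis set comes next: going from B3LYP-D3(BJ)/def2-SVP to PBE0-D3(BJ)/def2-TZVP//B3LYP-D3(BJ)/def2-SVP, in electronic energy in the gas phase, raises the barrier, counted from the reactant at its lowest located minimum, by 4.5 kcal/mol. One more functional remains, again on the basis set of the geometry's own level: going from B3LYP-D3(BJ)/def2-SVP to ωB97X-D/def2-SVP//B3LYP-D3(BJ)/def2-SVP, in electronic energy in the gas phase, raises the barrier, counted from the reactant at its lowest located minimum, by 3.3 kcal/mol. The final shift puts that functional on the other basis set: going from B3LYP-D3(BJ)/def2-SVP to ωB97X-D/def2-TZVP//B3LYP-D3(BJ)/def2-SVP, in electronic energy in the gas phase, raises the barrier, counted from the reactant at its lowest located minimum, by 7.3 kcal/mol.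

And the barriers themselves, in that same order? With the saddle point and the minima on both sides kept as optimised at B3LYP-D3(BJ)/def2-SVP, the barrier in electronic energy above the reactant at its lowest located minimum in the gas phase comes to 8.0 kcal/mol at B3LYP-D3(BJ)/def2-SVP, 11.6 kcal/mol at M06-2X/6-31G(d), 8.9 kcal/mol at PBE0-D3(BJ)/def2-SVP, 12.5 kcal/mol at PBE0-D3(BJ)/def2-TZVP, 11.3 kcal/mol at ωB97X-D/def2-SVP and 15.3 kcal/mol at ωB97X-D/def2-TZVP.

What about the two sides of the step, the reactant against the sulfide and the alkene as separate molecules? Here the levels keep their order too. The step begins with a reaction energy in electronic energy between the separate, relaxed molecules of the two sides at B3LYP-D3(BJ)/def2-SVP in the gas phase that comes to -29.4 kcal/mol. Next stands a reaction energy in electronic energy between the separate, relaxed molecules of the two sides at M06-2X/6-31G(d)//B3LYP-D3(BJ)/def2-SVP in the gas phase that comes to -33.3 kcal/mol. Then comes a reaction energy in electronic energy between the separate, relaxed molecules of the two sides at PBE0-D3(BJ)/def2-SVP//B3LYP-D3(BJ)/def2-SVP in the gas phase that comes to -25.6 kcal/mol. After that there is a reaction energy in electronic energy between the separate, relaxed molecules of the two sides at PBE0-D3(BJ)/def2-TZVP//B3LYP-D3(BJ)/def2-SVP in the gas phase that comes to -24.1 kcal/mol. The next entry is a reaction energy in electronic energy between the separate, relaxed molecules of the two sides at ωB97X-D/def2-SVP//B3LYP-D3(BJ)/def2-SVP in the gas phase that comes to -30.7 kcal/mol. The series closes with a reaction energy in electronic energy between the separate, relaxed molecules of the two sides at ωB97X-D/def2-TZVP//B3LYP-D3(BJ)/def2-SVP in the gas phase that comes to -28.8 kcal/mol.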